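`C[C:9](=[O:3])[C:5](C)=[C:1](N)N.[H][H]`

The bonds change in a ring of six atoms: C1, C5, C9 and O3 of the one partner, Ha and Hb of the other. The larger partner is `C[C:9](=[O:3])[C:5](C)=[C:1](N)N`. In it C9 carries the carbonyl oxygen O3 and a methyl group, C5 carries a methyl group, and C1 carries two amino groups. As drawn, C9 is doubly bonded to O3, C5 is doubly bonded to C1, and a single bond joins C9 and C5. The second partner is the hydrogen molecule `[H][H]`. The product is `C/[C:9]([OH:3])=[C:5](\C)[CH:1](N)N`, an enol whose hydroxyl hydrogen is Ha and whose carbon C1 now bears Hb.

Comparing the drawn structures gives the list of changes. The bond C1-Hb forms. The bond O3-Ha forms. The bond Ha-Hb breaks. Within the chain, C9-O3 drops to a single bond, C9-C5 rises to a double bond, and C1-C5 drops to a single bond. The two hydrogen atoms thus end at the two termini of the four-atom chain, and the double bonds shift by one position.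

The structures leave several questions open. Does the path pass through an intermediate? Where on the path does the transition state lie? How high is it? Which of the two new bonds to hydrogen has come further there?

Two conventions are needed for the answers. For the energies, the level is B3LYP-D3(BJ)/def2-SVP in the gas phase and the energies are given in electronic energy, unless something else is named; a barrier is counted from the complex of the two partners. For the bonding, the charges are IAO charges and the bond orders are of Wiberg's kind, in the IAO basis.

On the course of the path, the calculation gives that the path runs in one stage. On the place of the saddle point, the calculation gives that the transition state comes at 67% of the stretch of the path in which the bonds change. The three bonds to hydrogen are what to look at in the ring there: 67% into the stretch of the path in which the bonds change, the electronic energy at B3LYP-D3(BJ)/def2-SVP in the gas phase stands at 40.2 kcal/mol above the complex of the two partners; C1-Hb is 1.72 Å long (bond order 0.32), O3-Ha is 1.22 Å long (0.45), Ha-Hb is 1.02 Å long (0.43). For the two new bonds the calculation finds that at the transition state, O3-Ha is further along than C1-Hb. As for the character of the saddle point, judged by how far the bond changes have come, the transition state is central.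

The height of this point is the barrier of the step, and the calculation gives a barrier of 40.2 kcal/mol in electronic energy above the complex of the two partners at B3LYP-D3(BJ)/def2-SVP in the gas phase. A second level applied to the same geometries gives a barrier of 42.3 kcal/mol in electronic energy above the complex of the two partners at ωB97M-V/def2-TZVP//B3LYP-D3(BJ)/def2-SVP in the gas phase.

Beyond the saddle point the same three distances remain the ones to watch. What is left of the link between the two hydrogen atoms, and how close do the two new bonds stand to their final lengths? Near the product end of the path the calculation gives this state of the ring: 93% into the stretch of the path in which the bonds change, the electronic energy at B3LYP-D3(BJ)/def2-SVP in the gas phase stands at 28.6 kcal/mol above the complex of the two partners; C1-Hb is 1.39 Å long (bond order 0.70), O3-Ha is 1.00 Å long (0.74), Ha-Hb is 1.35 Å long (0.10).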